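`[CH2:1]=[N+:8]=[N-:4].C1COC([C:9]#[N:3])O1`

C1-C9 and N4-N3 are the bonds to be made in `[CH2:1]=[N+:8]=[N-:4].C1COC([C:9]#[N:3])O1>>C1COC([C:9]2=[N:3][N:4]=[N:8][CH2:1]2)O1`, and no bond is to be broken. As drawn, from left to right, this step is a 1,3-dipolar cycloaddition of a diazo compound to a nitrile.

What does each molecule bring to the step? Diazomethane is a chain of three atoms: C1, N8 and N4. C1 is a methylene carbon with two hydrogens, double-bonded to N8. N8 carries the formal plus charge, and N4, at the end of the chain, carries the formal minus charge.

The partner holds the triple bond C9-N3. C9 is attached to a carbon of a dioxolane ring, a saturated ring of five atoms with three carbons and two oxygens. That ring carbon stands between the two oxygens and bears one hydrogen, and the other two ring carbons bear two hydrogens each.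

Which atoms are joined? The two ends of the diazomethane chain each take one atom of the nitrile. C1, the carbon end, is joined to C9, the nitrile carbon. N4, the nitrogen end, is joined to N3, the nitrile nitrogen. N8 takes no new partner.

What becomes of the bonds already present? C1-N8 drops to a single bond, and C9-N3 drops to a double bond. N8-N4 is drawn as a double bond on both sides of the arrow.

What is new in the product? A ring of five atoms, with two carbons and three nitrogens, and no formal charges as drawn. In it C1 keeps its two hydrogens, C9 bears the dioxolane ring, and the three nitrogens bear no hydrogen and no substituent.

Both barriers are electronic energies in the gas phase, counted from the separated molecules, on geometries from B3LYP-D3(BJ)/def2-SVP. The barrier of this step: 17.9 kcal/mol at M06-2X/def2-TZVP; 16.6 kcal/mol at ωB97M-V/def2-TZVP; the move, -1.3 kcal/mol. The class's own record, 44 steps computed alike: a median move of -1.7 kcal/mol, eight of ten from -2.8 kcal/mol to -1.0 kcal/mol: this step lies inside that span. The barrier at M06-2X/def2-TZVP with the class's median added came within 1.1 kcal/mol of the barrier at ωB97M-V/def2-TZVP in eight of ten or more of these steps: allow for as much on a next step of the class. On this step itself 17.9 kcal/mol with the median added gives 16.2 kcal/mol, 0.4 kcal/mol from the 16.6 kcal/mol at ωB97M-V/def2-TZVP: within that allowance; without the median added the miss is 1.3 kcal/mol; this step is one of the 44 steps counted.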